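In `C[C@H:3](c1ccoc1)[OH:8].C1C[C:6](=[O:1])C1>>C[C:3](c1ccoc1)=[O:8].C1C[CH:6]([OH:1])C1`, two bonds form, H3-C6 and H8-O1, and two break, H3-C3 and O8-H8. As drawn, from left to right, this step is an uncatalysed transfer of two hydrogens from an alcohol to a carbonyl group.

On the left, C3 carries a methyl group, a five-membered ring with one oxygen atom, the hydrogen H3 and the oxygen O8, which holds H8. C6 is the carbonyl carbon of a four-membered ring and is double-bonded to O1. H3 passes to C6, and H8 passes to O1. C3-O8 rises to a double bond and C6-O1 drops to a single bond. Each side of the drawing holds one alcohol and one ketone: the four-membered ring ends as the alcohol, and C3 ends as a ketone carbon.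

The saddle point of this exchange and the minima on both sides were optimised at B3LYP-D3(BJ)/def2-SVP in the gas phase. That is the geometry's own level. ωB97M-V/def2-TZVP and ωB97X-D/def2-TZVP are single points on those geometries. Three questions are open. How high is the barrier at each level? What reaction energy does each level assign to the exchange? And how far do the barriers of the single-point levels stand from that of the geometry's own level?

Energies are given in electronic energy at B3LYP-D3(BJ)/def2-SVP in the gas phase and a barrier is counted from the separated molecules, unless something else is named. For the barrier, the calculation arrives at a 17.7 kcal/mol barrier at B3LYP-D3(BJ)/def2-SVP in the gas phase, in electronic energy, above the separated molecules. One of the two single-point levels yields a 26.9 kcal/mol barrier at ωB97M-V/def2-TZVP//B3LYP-D3(BJ)/def2-SVP in the gas phase, in electronic energy, above the separated molecules. The other one yields a 25.6 kcal/mol barrier at ωB97X-D/def2-TZVP//B3LYP-D3(BJ)/def2-SVP in the gas phase, in electronic energy, above the separated molecules.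

Now the two sides of the drawing, each taken as its separate alcohol and ketone. The exchange carries a -2.6 kcal/mol reaction energy at B3LYP-D3(BJ)/def2-SVP in the gas phase, in electronic energy, between the separate, relaxed molecules of the two sides. The first single-point level assigns it a -2.0 kcal/mol reaction energy at ωB97M-V/def2-TZVP//B3LYP-D3(BJ)/def2-SVP in the gas phase, in electronic energy, between the separate, relaxed molecules of the two sides. The second assigns it a -2.3 kcal/mol reaction energy at ωB97X-D/def2-TZVP//B3LYP-D3(BJ)/def2-SVP in the gas phase, in electronic energy, between the separate, relaxed molecules of the two sides.

There remains the distance between the barriers, taken in the same order of levels. For the first pair, from B3LYP-D3(BJ)/def2-SVP to ωB97M-V/def2-TZVP//B3LYP-D3(BJ)/def2-SVP the barrier, counted from the separated molecules, rises by 9.2 kcal/mol; both barriers are in electronic energy in the gas phase. For the second pair, from B3LYP-D3(BJ)/def2-SVP to ωB97X-D/def2-TZVP//B3LYP-D3(BJ)/def2-SVP the barrier, counted from the separated molecules, rises by 7.9 kcal/mol; both barriers are in electronic energy in the gas phase.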